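Exam question: for the step `c1(Oc2cc(cnc2)C)c(CCO)cnc([c:3]1)N(C(NC)=O)C[CH:5]=[CH2:6]>>N(C)C(N1C[C@H:5]([CH2:6])[c:3]2c(Oc3cc(C)cnc3)c(cnc12)CCO)=O`, which bonds change, how long are they at the transition state, and what is the barrier?

C3 is a carbon of the pyridine ring, drawn as the radical centre. Its two ring neighbours are the carbon that carries the urea nitrogen and the carbon that carries the aryloxy group. The hydroxyethyl chain stands on the ring carbon next to the aryloxy carbon. C5 is the inner alkene carbon of the allyl group on the urea nitrogen, and C6 is the terminal methylene of that group.

The drawing shows a closure of a five-membered ring by an aryl radical on an allyl group.

As drawn, C5-C3 forms and C6-C5 falls to a single bond. The radical centre is C3 in the reactant and C6 in the product. How long are these two bonds at the transition state, and how do those lengths compare with the structures on either side?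

In the calculation, the alkene bond shows a C6-C5 length of 1.32 Å at the path's reactant end. The two bonds in question then show C5-C3 at 2.29 Å in the transition structure and C6-C5 measuring 1.35 Å in the transition state. The closed ring has C5-C3 of length 1.52 Å at the path's product end, beside C6-C5 of length 1.49 Å at the product end of the path.

How high does the barrier lie, and where does the step finish in energy?

For the energies, gas-phase electronic energy is meant, measured from the minimum on the reactant side. The neural network potential OrbMol v2 provided both geometries and energies. The calculation finds a barrier that comes to 2.9 kcal/mol. For the step as a whole, it gives a reaction energy that comes to -32.6 kcal/mol from the first minimum to the last. The path began from a single starting conformer. The potential imitates ωB97M-V/def2-TZVPD.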